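`[CH:5]#[N+:8][CH2-:2].COC(OC)[CH:1]=[C:6](C)C>>COC(OC)[C@@H:1]1[CH:5]=[N:8][CH2:2][C:6]1(C)C`

`[CH:5]#[N+:8][CH2-:2].C[C:6](C)=[CH:1]Oc1ccccc1>>C[C:6]1(C)[CH2:2][N:8]=[CH:5][C@@H:1]1Oc1ccccc1`

Each of the two reactions drawn here, read from left to right, is a 1,3-dipolar cycloaddition of a nitrile ylide to an alkene.

The dimethoxymethyl member and the phenoxy member share one partner, the parent nitrile ylide, in which the terminal carbon C5 is bonded to the central nitrogen N8, and N8 is bonded to the methylene end C2. They also share the core of the alkene: C1 is doubly bonded to C6, C6 carries two methyl groups, and C1 carries one hydrogen. In both reactions two bonds form, C5-C1 and C2-C6, and C1-C6 drops to a single bond; no bond breaks as drawn. The carbon-nitrogen triple bond of the ylide appears as a double bond in the product. One group is changed, and it stands on C1, an atom that gains a bond. In the dimethoxymethyl member, C1 carries a carbon bearing two methoxy groups and one hydrogen; in the phenoxy member, C1 carries an oxygen that in turn bears a phenyl ring. Each product is a five-membered ring of four carbons and one nitrogen, holding one carbon-nitrogen double bond. Around that ring the atoms run C1, C5, N8, C2, C6, with the two methyl groups on C6 and the changed group on C1, which is drawn as a stereocentre.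

Every barrier below is an electronic energy in the gas phase; either member's barrier starts from the separated molecules; no lower barrier is named where the two lie within 1.0 kcal/mol; the geometries come from B3LYP-D3(BJ)/def2-SVP for both levels. At B3LYP-D3(BJ)/def2-SVP, the dimethoxymethyl member has a barrier of 7.1 kcal/mol and the phenoxy member one of 8.5 kcal/mol; the gap is 1.4 kcal/mol, and the lower barrier is the dimethoxymethyl member's. For the dimethoxymethyl member the barrier at B3LYP-D3(BJ)/def2-TZVP is 9.3 kcal/mol, for the phenoxy member it is 10.7 kcal/mol; the gap is 1.4 kcal/mol, and the lower barrier is the dimethoxymethyl member's. Set against B3LYP-D3(BJ)/def2-SVP, B3LYP-D3(BJ)/def2-TZVP moves the dimethoxymethyl member's barrier by +2.2 kcal/mol and the phenoxy member's by +2.2 kcal/mol: taken as the phenoxy member's barrier less the dimethoxymethyl member's, the gap is +1.4 kcal/mol before the change and after, the same to the tenth. With 128 pairs of 130 reactions of this class counted, a barrier's move has a median size of 2.0 kcal/mol, a gap's move one of 0.2 kcal/mol, and eight of ten gaps move by no more than 0.5 kcal/mol; of the 94 pairs whose gap is called at B3LYP-D3(BJ)/def2-SVP, the order at B3LYP-D3(BJ)/def2-TZVP is the same in 92, the reverse in none and too close to call in 2; the class's count takes in this pair too. Where a further pair of the class comes in, the gap at B3LYP-D3(BJ)/def2-TZVP is usually found within 0.5 kcal/mol of the gap at B3LYP-D3(BJ)/def2-SVP; against a gap's 0.2 kcal/mol, a barrier's own median move is 2.0 kcal/mol: twice as much or more; the 0.5 kcal/mol comes from the spread of the gaps' moves and says nothing of the error of either level. With 0.0 kcal/mol, the move of this pair's gap lies within the allowance of 0.5 kcal/mol; the pair's order holds: the dimethoxymethyl member has the lower barrier at B3LYP-D3(BJ)/def2-SVP and at B3LYP-D3(BJ)/def2-TZVP.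

How often such an estimate holds was counted on some computed cases of the class; for further cases it may hold less often.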